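The forecaster pictured in `C[N+:9](=[CH2:8])[CH2-:2].CC[CH:5]=[C:4](C)C>>CC[C@H:5]1[CH2:8][N:9](C)[CH2:2][C:4]1(C)C` a very reactive dipole meeting a simple alkene. The step drawn here, read from left to right, is a 1,3-dipolar cycloaddition of an azomethine ylide to an alkene. Partner A is `[CH2:8]=[N+:9]([CH2-:2])C`, which bears C2, C8 and N9, and partner B is `CC[CH:5]=[C:4](C)C`, which bears C4 and C5.

As drawn, partner A has a positive nitrogen N9 that carries a methyl group and is double-bonded to C8, and a negative carbon C2 on its other side. Partner B has a double bond between C5 and C4. C5 bears one hydrogen and an ethyl group, and C4 bears two methyl groups. Two new bonds form, C8-C5 and C2-C4, and the product is a ring of five atoms that holds N9, C8, C5, C4 and C2. C8-N9 drops to a single bond, and C5-C4 drops to a single bond.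

The forecaster judged partner A to be a high-lying species with no stabilising group on either end carbon. It assumed that this pairing would have no strong polarisation to favour one end of the alkene. The forecaster reasoned that the two methyl groups on C4 would make that carbon the harder one to reach. It expected C8-C5 to be the shorter forming bond at the saddle point and C2-C4 to be clearly longer. The two new carbon-carbon bonds should release much energy, so the transition state should come early with both forming distances still long. The forecaster thought the electronic barrier would be small for this pair. It reasoned that the price of joining two molecules and of forming the bond to C4 should push the free-energy barrier up.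

The bonds being made are the place to begin, and the computed saddle point has a C8-C5 distance of 2.46 Å at the transition state. The forecast of 2.20 Å for C8-C5 turned out 0.26 Å too short. The other new bond in that structure has a C2-C4 distance of 2.49 Å. The forecast of 2.45 Å for C2-C4 turned out 0.04 Å too short, which counts as a hit. The closed ring has a C8-C5 distance of 1.53 Å at the product end of the path and a C2-C4 distance of 1.56 Å. The saddle point itself is endo, and its reacting atoms form a ring of five atoms.

Lengths alone leave open how much of each bond exists at that point. To follow this, by bond order is meant the Wiberg bond order in the IAO basis, by charge the IAO charge, at B3LYP-D3(BJ)/def2-SVP. The optimised structure has a C8-C5 bond order of 0.26 at the transition state and a C2-C4 bond order of 0.24. The bonds of the three-atom unit and of the alkene carry a C8-N9 bond order of 1.33, an N9-C2 bond order of 1.33 and a C5-C4 bond order of 1.60. On average the two forming bonds stand at 25% of their change in bond order. The blind forecast that the transition state would be early holds: the saddle point is early. Along the path the bonds change in one stage, and along the path C8-C5 and C2-C4 change together. The structure carries a synchronicity of 0.98 at the transition state.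

The charges on the end carbons of the three-atom unit are the next thing to read. C8 passes from a charge of -0.38 e on C8 at the reactant end of the path to a charge of -0.29 e on C8 at the transition state. C2 passes from a charge of -0.39 e on C2 at the reactant end of the path to a charge of -0.31 e on C2 at the transition state. Between the two molecules, partner A has given up 0.11 e of charge at the transition state, and partner B has taken up 0.11 e of charge at the transition state. The frontier orbitals of the separate partners belong beside these charges. The gap from the HOMO of partner A to the LUMO of partner B at B3LYP-D3(BJ)/def2-SVP, 4.8 eV, is smaller than the gap from the HOMO of partner B to the LUMO of partner A at B3LYP-D3(BJ)/def2-SVP, 6.3 eV.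

From the bonds and the charges the reasoning turns to energies. Here the level is ωB97M-V/def2-TZVP//B3LYP-D3(BJ)/def2-SVP in the gas phase, energies are told in free energy (low modes after Grimme, 1 M) and a barrier is measured from the complex of the two partners, save where something else is named. Bending each partner into its shape at the saddle point has a price. The electronic distortion energy of partner B at B3LYP-D3(BJ)/def2-SVP in the gas phase, 7.4 kcal/mol, is larger than that of partner A, 6.2 kcal/mol. Against this price stands an electronic interaction energy of -13.4 kcal/mol between the two distorted partners at the transition state at B3LYP-D3(BJ)/def2-SVP in the gas phase. The step as a whole carries a reaction energy of -58.2 kcal/mol at ωB97M-V/def2-TZVP//B3LYP-D3(BJ)/def2-SVP in the gas phase, in free energy (low modes after Grimme, 1 M), between the minima at the two ends of the path.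

What remains is the height of the saddle point. Keeping the structures of the saddle point and of the minima on both sides as B3LYP-D3(BJ)/def2-SVP gave them, the barrier in free energy (low modes after Grimme, 1 M) above the complex of the two partners in the gas phase is 9.1 kcal/mol at B3LYP-D3(BJ)/def2-SVP, 11.8 kcal/mol at M06-2X/def2-TZVP, 8.2 kcal/mol at PBE0-D3(BJ)/def2-SVP, 12.9 kcal/mol at ωB97X-D/def2-TZVP and 11.4 kcal/mol at ωB97M-V/def2-TZVP. The blind forecast of 21.0 kcal/mol for the barrier in free energy (low modes after Grimme, 1 M) above the complex of the two partners at ωB97M-V/def2-TZVP//B3LYP-D3(BJ)/def2-SVP in the gas phase turned out 9.6 kcal/mol too high.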